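`CC(C)(C)[C:10]1=[CH:11][C@:6]2(C)[N:7]=[N:3][C@H:8]1[N:9]=[N:2]2>>CC(C)(C)[c:10]1[cH:8][n:3][n:7][c:6](C)[cH:11]1.[N:9]#[N:2]`

`COB(OC)[C:10]1=[CH:11][C@@:6]2(C)[N:7]=[N:3][C@@H:8]1[N:9]=[N:2]2>>COB(OC)[c:10]1[cH:8][n:3][n:7][c:6](C)[cH:11]1.[N:9]#[N:2]`

Taken from left to right as drawn, the one reaction is a retro-Diels-Alder loss of dinitrogen from the bicyclic adduct of an azine and an alkyne and so is the other.

The tert-butyl member and the dimethoxyboryl member share one core on the left-hand side: a bicyclic molecule with two bridgehead carbons, C6, which carries a methyl group, and C8, which carries hydrogen. Three two-atom bridges join them: the nitrogen pairs N2-N9 and N3-N7, each drawn as a double bond, and the carbon pair of C10 and C11, also drawn as a double bond. On the right-hand side of each reaction stand two molecules: dinitrogen, made of N2 and N9, and a monocyclic six-membered ring of C6, C11, C10, C8, N3 and N7. In both reactions two bonds break, C6-N2 and N9-C8. N2-N9 rises to a triple bond. C6-N7 and C8-N3 each rise to a double bond in the drawn ring, N3-N7 drops to a single bond, and C6-C11 and C8-C10 gain double-bond character as ring bonds.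

The one group changed is the group on C10: tert-butyl in the tert-butyl member, dimethoxyboryl, attached through boron, in the dimethoxyboryl member. On the left-hand side it sits on the bridge carbon next to bridgehead C8, which holds one of the two breaking bonds, and C11 stands between C10 and C6, which holds the other. On the right-hand side it sits on the ring carbon C10, between C8 and C11.

Structures are not part of the comparison: reactants and products are those of B3LYP-D3(BJ)/def2-SVP, and so are the harmonic frequencies; either member's reaction energy is a difference between the separate, relaxed molecules of the two sides: right-hand side less left-hand side; the level B3LYP-D3(BJ)/def2-SVP and the gas phase are common to the four reaction energies; lower means further towards the negative; at 1.0 kcal/mol or less apart, two reaction energies are too close to call; in the free energies the temperature is 298.15 K and each molecule is an ideal gas at 1 atm; one molecule ends as two in both reactions: translation and rotation are gained at the cost of vibration, a gain of entropy that the free energy counts and the electronic energy does not.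

In electronic energy the tert-butyl member shows a reaction energy of -57.7 kcal/mol, the dimethoxyboryl member one of -55.6 kcal/mol: the tert-butyl member is lower in reaction energy by 2.1 kcal/mol.

For the reaction energy in free energy the calculation returns -71.3 kcal/mol for the tert-butyl member and -69.4 kcal/mol for the dimethoxyboryl member; the two differ by 1.9 kcal/mol, with the tert-butyl member the lower.

Subtracting the tert-butyl member's reaction energy from the dimethoxyboryl member's gives the energy of a formal exchange: the dimethoxyboryl member's reaction forwards, the tert-butyl member's backwards.

On going from electronic energy to free energy the reaction energy of the tert-butyl member shifts by -13.6 kcal/mol, the one of the dimethoxyboryl member by -13.8 kcal/mol; the difference reads +2.1 kcal/mol in electronic energy and +1.9 kcal/mol in free energy and so changes by 0.2 kcal/mol.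

For this class the count runs over 48 pairs, which draw on 35 reactions: the median shift of a reaction energy is 13.4 kcal/mol in size, the median change of a difference 0.2 kcal/mol; eight in ten differences change by 0.7 kcal/mol or less; ranking is possible in electronic energy for 26 pairs: in free energy the ranking comes out the same in 26, opposite in none, too close to call in none; this pair was itself counted.

Looking ahead to the next pair of this class, carry the difference in electronic energy over unchanged; eight times out of ten the difference in free energy lies within 0.7 kcal/mol of that; the ranking is kept in 26 of 26 ranked pairs; single reaction energies are shifted at least twice as much, 13.4 kcal/mol against 0.2 kcal/mol in the median; whether the harmonic treatment is right in itself, these counts do not say.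

In this pair the difference changes by 0.2 kcal/mol, within the rule's 0.7 kcal/mol; the ranking is the same both times: the tert-butyl member lies lower in electronic energy and in free energy.

How often such an estimate holds was counted on some computed cases of the class; for further cases it may hold less often.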